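Here is the step as drawn: `O=[S@:5]1[O:7][CH2:3][CH:9]=[CH:2][C@@H:1]1c1ccco1>>O=[S:5]=[O:7].c1coc(/[CH:1]=[CH:2]/[CH:9]=[CH2:3])c1`. Which groups sit on the reacting atoms? C1 carries a furan ring and is bonded to S5 and C2. C3 is a methylene end, bonded to O7 and C9. S5 holds O7 and a second oxygen outside the ring, and C2 and C9 share the ring's double bond. The ring as drawn has six atoms. Two bonds break, C1-S5 and C3-O7. C1-C2 and C9-C3 each rise to a double bond, O7-S5 rises to a double bond, and C2-C9 drops to a single bond.

As drawn, from left to right, this step is a retro-hetero-Diels-Alder loss of sulfur dioxide from a sultine to a diene.

What would you forecast from these structures? The forecaster reasoned that the furan ring would weaken C1-S5 because partial radical or cationic character at C1 would spread into that ring. The forecaster thought that C3-O7 would break readily as a weak sulfinate ester bond. Sulfur dioxide should be a very good leaving fragment, and the forecaster inferred the barrier from these points. For the reaction energy, the forecaster reasoned that two ring bonds would be traded for a strong sulfur-oxygen double bond and a diene conjugated with the furan. The forecaster expected the fragmentation to be uphill in electronic energy; that conjugation and the weakness of the sultine ring should limit the climb.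

So how high is the climb? The transition state is exo, and its reacting atoms form a ring of six. What follows is electronic energy at ωB97M-V/def2-TZVP on geometries from B3LYP-D3(BJ)/def2-SVP in the gas phase wherever nothing else is named, with each barrier counted from the reactant at its lowest located minimum. The calculation gives a barrier in electronic energy above the reactant at its lowest located minimum at ωB97M-V/def2-TZVP//B3LYP-D3(BJ)/def2-SVP in the gas phase that comes to 24.9 kcal/mol. The blind forecast of 27.0 kcal/mol for the barrier in electronic energy above the reactant at its lowest located minimum at ωB97M-V/def2-TZVP//B3LYP-D3(BJ)/def2-SVP in the gas phase came out 2.1 kcal/mol too high.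

Is that the only number you can quote for this saddle point? Begin with zero-point energy, which brings a barrier in electronic energy with zero-point energy above the reactant at its lowest located minimum at ωB97M-V/def2-TZVP//B3LYP-D3(BJ)/def2-SVP in the gas phase that comes to 23.2 kcal/mol. The enthalpy of activation is the enthalpy of the transition state minus that of the reactant: electronic energy plus zero-point energy plus thermal terms. For this step you find a barrier in enthalpy above the reactant at its lowest located minimum at ωB97M-V/def2-TZVP//B3LYP-D3(BJ)/def2-SVP in the gas phase that comes to 23.4 kcal/mol. Free energy comes next, and here the step has a barrier in free energy (harmonic, 1 atm) above the reactant at its lowest located minimum at ωB97M-V/def2-TZVP//B3LYP-D3(BJ)/def2-SVP in the gas phase that comes to 23.0 kcal/mol. What do the low modes do? The calculation has a barrier in free energy (low modes after Grimme, 1 atm) above the reactant at its lowest located minimum at ωB97M-V/def2-TZVP//B3LYP-D3(BJ)/def2-SVP in the gas phase that comes to 22.9 kcal/mol. Then comes the standard state, with a barrier in free energy (harmonic, 1 M) above the reactant at its lowest located minimum at ωB97M-V/def2-TZVP//B3LYP-D3(BJ)/def2-SVP in the gas phase that comes to 23.0 kcal/mol. The final entry is a barrier in free energy (low modes after Grimme, 1 M) above the reactant at its lowest located minimum at ωB97M-V/def2-TZVP//B3LYP-D3(BJ)/def2-SVP in the gas phase that comes to 22.9 kcal/mol.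

Where does the step lead? The path ends with a reaction energy of -1.9 kcal/mol in electronic energy between the minima at the two ends of the path at ωB97M-V/def2-TZVP//B3LYP-D3(BJ)/def2-SVP in the gas phase. The same two minima show a reaction energy of -0.1 kcal/mol in electronic energy between the minima at the two ends of the path at B3LYP-D3(BJ)/def2-SVP in the gas phase. The products, once apart, have a reaction energy of 4.2 kcal/mol in electronic energy between the separate, relaxed molecules of the two sides at ωB97M-V/def2-TZVP//B3LYP-D3(BJ)/def2-SVP in the gas phase. The blind forecast of 5.0 kcal/mol for the reaction energy in electronic energy between the separate, relaxed molecules of the two sides at ωB97M-V/def2-TZVP//B3LYP-D3(BJ)/def2-SVP in the gas phase came out 0.8 kcal/mol too high, which counts as a hit.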